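How high is the barrier to turning the dichlorophenyl ring of this molecule past its neighbours? The drawing is `[CH3:9][n:6]1nc2c(cc(C)[n:1][c:2]2[c:8]1-[c:3]1[cH:10]cc(c[c:4]1[Cl:7])Cl)N(CCC)CCC`, and the moving part is the bond C8-C3, which joins the five-membered ring of a fused core to the dichlorophenyl ring. The step is the passage of two joined aromatic rings through one plane. Of the four atoms beside the axis, C2 belongs to a fused ring, N6 bears a methyl group, C4 bears a chlorine and C10 bears a hydrogen. N1 sits in the six-membered ring of the core, bonded to C2, while the dipropylamino group and the ring methyl group stand away from the axis. The source of the coordinates and energies is the neural network potential OrbMol v2.

The forecast began from the drawing alone, and the forecaster saw C8 hemmed in by the methyl group on N6 and by the fused carbon C2, which held N1 toward the aryl ring. The starting form was judged strongly twisted, a little short of perpendicular, for the gain in conjugation from flattening seemed small beside the meeting of chlorine with methyl, and the hydrogen side could lean a little toward N1. Turning the ring the other way, the forecaster reasoned, brought the chlorine against the lone pair of N1, which also repelled it. In the flat form the chlorine had to pass the methyl group, while H10 sat near the lone pair of N1 in a mild, perhaps faintly attractive contact, and nearly all the cost was assigned to chlorine against methyl. That picture recalled a biaryl with both ortho substituents on the same side, normally a high barrier. Yet the five-membered ring splayed its outward bonds, the methyl group could rotate and bend away, and the central bond could stretch while the angles opened, and the forecaster settled on a middling barrier.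

The calculation answers that reasoning with numbers, starting from the energy profile. Numbers mean gas-phase electronic energy, measured from the starting minimum. The rotation has a 15.7 kcal/mol barrier. The barrier rests on one initial conformer. Against the forecast, for the barrier the forecast came to 14.0 kcal/mol, 1.7 kcal/mol too low. The potential was fitted to ωB97M-V with def2-TZVPD. The end lies at 0.0 kcal/mol against the start, which counts as level. The geometry can be followed along the same path. The angle between the two ring planes is about 60° at the outset, 0° at the top and about 60° at the finish. The guess for the twist at the start, 70°, lay about 10° too wide. At the top C2 faces C10 and N6 faces C4. The torsion angle C2-C8-C3-C4 is 180° at the top. The forecast had assigned the cost to the chlorine edge and treated the hydrogen edge as mild, and both edges can now be read in distances. Where C2 passes C10, N1···H10 closes to 1.92 Å at the top. On the edge where N6 faces C4, the closest contact at the top is H9···Cl7 at 2.59 Å. The forecast also allowed the central bond and the angles to give way, and both can be traced across the path. At the top C8-C3 is 1.50 Å; it is 1.47 Å at the outset and 1.47 Å at the finish. At the top the angle C8-C3-C10 comes to 114°; it is 119° at the outset and 119° at the finish. Only this passage was computed, not the one that brings C2 past C4.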